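`CCC(=O)[C:9]1=[CH:5][C:2](=O)[C:6](=[O:10])[O:1]1>>CCC(=O)[C:9]([CH:5]=[C:2]=O)=[O:1].[C-:6]#[O+:10]`

`FC(F)[C:9]1=[CH:5][C:2](=[O:8])[C:6](=[O:10])[O:1]1>>FC(F)[C:9]([CH:5]=[C:2]=[O:8])=[O:1].[C-:6]#[O+:10]`

Taken from left to right as drawn, each of the two reactions is a loss of carbon monoxide from a furan-2,3-dione to an alpha-oxoketene.

The same five-membered ring stands on the left-hand side of the propanoyl member and of the difluoromethyl member: O1, C6, C2, C5 and C9 in sequence, with a carbonyl oxygen on C2, O10 on C6, and a double bond between C5 and C9. The right-hand side of each holds two molecules: an open chain that runs from the oxygen on C2 through C2 and C5 to C9, which carries O1, and carbon monoxide, made up of C6 and O10. The ring is gone. O1-C6 breaks and C6-C2 breaks, which leaves C6 bonded to O10 alone, and C6-O10 rises to a triple bond. O1-C9 rises to a double bond, C2-C5 rises to a double bond, and C5-C9 drops to a single bond. No bond joins two atoms that were unbonded on the left-hand side. The one group that is changed is the propanoyl group of the one member, the difluoromethyl group of the other. On each side it sits on C9, an atom whose bonds change, and C9 is next to O1, one end of the broken O1-C6.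

In the solvent model no structure is relaxed again: reactants and products stand as optimised in the gas phase; either member's reaction energy is a difference between the separate, relaxed molecules of the two sides: right-hand side less left-hand side; lower means further towards the negative; at 1.0 kcal/mol or less apart, two reaction energies are too close to call; what is compared throughout is the electronic reaction energy at B3LYP-D3(BJ)/def2-SVP.

In the gas phase the propanoyl member shows a reaction energy of 13.8 kcal/mol, the difluoromethyl member one of 16.5 kcal/mol: a difference of 2.7 kcal/mol, and the propanoyl member lies lower.

For the reaction energy in a conductor-like polarizable continuum model of acetonitrile the calculation returns 15.5 kcal/mol for the propanoyl member and 18.0 kcal/mol for the difluoromethyl member; the two differ by 2.5 kcal/mol, with the propanoyl member the lower.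

On paper, the difluoromethyl member's reaction forwards and the propanoyl member's backwards add up to an exchange, whose energy is the difluoromethyl member's reaction energy less the propanoyl member's.

Putting the conductor-like model of acetonitrile in place of the gas phase shifts the propanoyl member's reaction energy by +1.7 kcal/mol and the difluoromethyl member's by +1.5 kcal/mol; the difference reads +2.7 kcal/mol in the gas phase and +2.5 kcal/mol in the conductor-like model of acetonitrile and so changes by 0.2 kcal/mol.

The count for this class covers 387 pairs built from 281 reactions: one reaction energy shifts by 1.8 kcal/mol and a pair's difference by 0.4 kcal/mol (median sizes); in eight pairs out of ten the difference changes by 1.0 kcal/mol at most; a lower member is named in the gas phase in 227 pairs; in the conductor-like model of acetonitrile that member stays lower in 215, gives way in 1, and the call is too close in 11; the pairs counted for the class include this pair.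

If a pair is a new one of this class, the difference in the gas phase serves as the estimate in the conductor-like model of acetonitrile, to within 1.0 kcal/mol eight times out of ten; the ranking is kept in 215 of 227 ranked pairs; one reaction energy alone shifts by 1.8 kcal/mol in the median, at least double the 0.4 kcal/mol of a difference; the counts compare one setting with the other and give no verdict on the continuum model.

In this pair the difference changes by 0.2 kcal/mol, within the rule's 1.0 kcal/mol; the propanoyl member stays the lower member, in the gas phase and in the conductor-like model of acetonitrile.

How often such an estimate holds was counted on some computed cases of the class; for further cases it may hold less often.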